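On seeing `c1cc([C:3]2=[CH:4][CH:8]=[CH:5][C@@H:6]2[SiH3:9])co1>>c1cc([C@:3]2([SiH3:9])[CH:6]=[CH:5][CH:8]=[CH:4]2)co1`, the forecaster pictured silicon bridging C6 and C3 in the transition state. As drawn, from left to right, this step is a [1,5]-sigmatropic shift of a silyl group around a cyclopentadiene ring.

The drawing gives the rest of the layout. The ring has five carbons: C3, C4, C8, C5 and C6. The silyl group stands on C6, the one saturated ring carbon, and the furyl ring stands on its neighbour C3. Si9-C6 breaks and Si9-C3 forms. C3-C4 and C8-C5 drop to a single bond, while C6-C5 and C4-C8 rise to a double bond. The furyl ring has no bond on the list of those that change, and neither does any bond to hydrogen.

The forecaster reasoned that a large, polarizable silicon atom would bridge two carbons with ease. The forecaster expected that bridge to keep the barrier down. It argued that two features of this molecule would push the barrier back up. C3 would have to become a quaternary centre carrying the furyl ring. The forecaster reasoned that the furyl ring would also lose its conjugation with the ring double bonds once C3 was saturated. Both effects should pull the transition state toward the product side. The forecaster judged the bridging geometry to be symmetric by nature, so any such displacement should stay small. It expected the forming Si9-C3 bond to be slightly shorter than the breaking Si9-C6 bond at the transition state, with both stretched well beyond a normal carbon-silicon single bond. The forecaster concluded that the transition state would be central.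

Now for the calculation. Barriers are counted from the minimum at the reactant end of the path; unless something else is named they are given in electronic energy, in the gas phase, at M06-2X/def2-TZVP//B3LYP-D3(BJ)/def2-SVP. For this shift the calculation finds a barrier in electronic energy above the minimum at the reactant end of the path at M06-2X/def2-TZVP//B3LYP-D3(BJ)/def2-SVP in the gas phase that comes to 14.0 kcal/mol. The blind forecast of 17.0 kcal/mol for the barrier in electronic energy above the minimum at the reactant end of the path at M06-2X/def2-TZVP//B3LYP-D3(BJ)/def2-SVP in the gas phase was 3.0 kcal/mol too high. The balance of the step is a reaction energy of 5.2 kcal/mol in electronic energy between the minima at the two ends of the path at M06-2X/def2-TZVP//B3LYP-D3(BJ)/def2-SVP in the gas phase. The path has a single stage.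

Next, the silicon and its two carbons. Silicon starts out on C6 with an Si9-C6 distance of 1.92 Å at the reactant end of the path. The computed structure of the crossing point has an Si9-C6 distance of 2.19 Å at the transition state. The forecast of 2.26 Å for Si9-C6 was 0.07 Å too long, which counts as a hit. On the arriving side stands an Si9-C3 distance of 2.17 Å. The forecast of 2.20 Å for Si9-C3 was 0.03 Å too long, which counts as a hit. The path closes with an Si9-C3 distance of 1.94 Å at the product end of the path. Si9-C3 at the transition state, 2.17 Å, and Si9-C6, 2.19 Å, are about the same.

What about the electrons in these bonds? By bond order is meant the Wiberg bond order in the IAO basis, by charge the IAO charge, at B3LYP-D3(BJ)/def2-SVP. Silicon carries a charge of 0.65 e on Si9 at the reactant end of the path, then a charge of 0.68 e on Si9 at the transition state. The carbon it leaves has a charge of -0.35 e on C6 at the reactant end of the path, then a charge of -0.24 e on C6 at the transition state. The carbon it reaches has a charge of -0.01 e on C3 at the reactant end of the path, then a charge of -0.09 e on C3 at the transition state.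

How far has each bond come? Silicon is held by Si9-C3 with a bond order of 0.41 and Si9-C6 with a bond order of 0.41. Around the ring the calculation has C6-C5 with a bond order of 1.36 and C4-C8 with a bond order of 1.47. The other pair of ring bonds shows C3-C4 with a bond order of 1.28 and C8-C5 with a bond order of 1.42. For the two bonds to silicon, Si9-C3 stands at 52% of its change in bond order, and Si9-C6 stands at 53% of its change in bond order. On average the two forming and breaking bonds stand at 53% of their change in bond order. The blind forecast that the transition state would be central holds: the transition state is central.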